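The bonds to be made and broken stand in `C=C1O[CH2:7][C:6](=O)[NH:2][C:4]1=O>>C=C1O[CH2:7][C:4]1=O.O=[C:6]=[NH:2]`: C7-C4 is made, C7-C6 and N2-C4 are broken. In this step a carbon-carbon bond forms, a carbon-carbon bond breaks, a carbon-nitrogen bond breaks and a carbon-nitrogen single bond becomes a double bond; the steps of its class, steps that start from one molecule, taken from two public data sets and computed anew, all share this pattern of bonds between the same elements. The sorting looks at the changing bonds and at which of them share an atom, at nothing beyond in the molecule; the members hold up to 10 non-hydrogen atoms.

What is the starting molecule? It is a six-membered ring holding one oxygen and one nitrogen, with two carbonyl groups and, on a ring carbon bonded to the oxygen, an exocyclic methylene group.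

What sits at the reacting atoms? C7 is a methylene carbon, bonded to the ring oxygen and to C6. C6 and C4 are the two carbonyl carbons. N2 bears one hydrogen and stands between them, an imide nitrogen. C4 is also bonded to the ring carbon with the exocyclic methylene group.

What comes out of the step? The new bond C7-C4 closes a four-membered ring of C7, C4, the ring oxygen and the carbon with the exocyclic methylene group, and C4 now bears C7 where it bore N2. C6 and N2 leave as a separate molecule, isocyanic acid: N2-C6 rises to a double bond, C6 bears its oxygen and N2 its hydrogen.

Barriers from the minimum at the reactant end of the path, in electronic energy, in the gas phase, on geometries optimised at B3LYP-D3(BJ)/def2-SVP. At B3LYP/def2-SVP this step's barrier is 97.6 kcal/mol, at B3LYP-D3(BJ)/def2-SVP 97.4 kcal/mol: a move by -0.2 kcal/mol. In its class, 162 steps computed alike, the same change comes to -0.6 kcal/mol in the median and to between -1.7 kcal/mol and +0.2 kcal/mol in eight of ten: this step lies inside that span. Here the allowance outweighs the class's median move, -0.6 kcal/mol; the barrier at B3LYP-D3(BJ)/def2-SVP of a next step computed alike is estimated by its barrier at B3LYP/def2-SVP with the class's median added, give or take 1.1 kcal/mol: of the steps counted, eight of ten or more bear that out. On this step itself the barrier at B3LYP/def2-SVP lies 0.2 kcal/mol from the one at B3LYP-D3(BJ)/def2-SVP; the median added brings it to 97.0 kcal/mol, 0.4 kcal/mol away: within the allowance; on this step the median added makes the miss larger, not smaller. This step belongs to the 162 steps counted.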